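`c1ccc([S@:4]([S:7][CH3:8])=[O:3])nc1`

I start with what is drawn. S4 carries a pyridine ring, joined at the ring carbon next to the nitrogen. S4 also holds O3 by a double bond and S7 by a single bond. S7 carries a methyl group, C8, and H8 is one of the hydrogens on C8. Here is the step: `c1ccc([S@:4]([S:7][CH3:8])=[O:3])nc1>>[CH2:8]=[S:7].c1ccc([S:4][OH:3])nc1`.

I read the changes off it. H8-C8 breaks. S7-S4 breaks. H8-O3 forms. C8-S7 rises to a double bond, and S4-O3 drops to a single bond. That leaves a methylene end on S7 and a hydroxyl group on S4. As drawn, from left to right, this step is a syn elimination of a thiosulfinate over five centres, giving a thiocarbonyl compound and a sulfenic acid. At the saddle point the reacting atoms H8, C8, S7, S4 and O3 form a ring of five atoms. The saddle point and the minima on both sides were optimised at B3LYP-D3(BJ)/def2-SVP. Every other level here is a single point on those structures.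

Two things stay open. How high is this saddle point above the reactant? How far does that number differ from level to level? Energies are given in electronic energy at B3LYP-D3(BJ)/def2-SVP in the gas phase, unless something else is named, and a barrier is counted from the reactant at its lowest located minimum.

I begin with the level of the structures. The calculation gives a 16.6 kcal/mol barrier in electronic energy above the reactant at its lowest located minimum at B3LYP-D3(BJ)/def2-SVP in the gas phase. For the two ends of the step I write down a reaction energy of 16.9 kcal/mol in electronic energy between the separate, relaxed molecules of the two sides at B3LYP-D3(BJ)/def2-SVP in the gas phase.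

Now I keep the basis set and change the functional. The step shows a 20.0 kcal/mol barrier in electronic energy above the reactant at its lowest located minimum at ωB97X-D/def2-SVP//B3LYP-D3(BJ)/def2-SVP in the gas phase. Going from B3LYP-D3(BJ)/def2-SVP to ωB97X-D/def2-SVP//B3LYP-D3(BJ)/def2-SVP, in electronic energy in the gas phase, raises the barrier, counted from the reactant at its lowest located minimum, by 3.4 kcal/mol. The two ends stand at a reaction energy of 14.4 kcal/mol in electronic energy between the separate, relaxed molecules of the two sides at ωB97X-D/def2-SVP//B3LYP-D3(BJ)/def2-SVP in the gas phase.

Next I keep that functional and change the basis set. What does the saddle point show now? I note a 28.6 kcal/mol barrier in electronic energy above the reactant at its lowest located minimum at ωB97X-D/def2-TZVP//B3LYP-D3(BJ)/def2-SVP in the gas phase. Going from B3LYP-D3(BJ)/def2-SVP to ωB97X-D/def2-TZVP//B3LYP-D3(BJ)/def2-SVP, in electronic energy in the gas phase, raises the barrier, counted from the reactant at its lowest located minimum, by 12.0 kcal/mol. For the two ends I have a reaction energy of 23.6 kcal/mol in electronic energy between the separate, relaxed molecules of the two sides at ωB97X-D/def2-TZVP//B3LYP-D3(BJ)/def2-SVP in the gas phase.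

Another functional comes next, with another basis set. Here I write down a 22.2 kcal/mol barrier in electronic energy above the reactant at its lowest located minimum at M06-2X/6-31G(d)//B3LYP-D3(BJ)/def2-SVP in the gas phase. Going from B3LYP-D3(BJ)/def2-SVP to M06-2X/6-31G(d)//B3LYP-D3(BJ)/def2-SVP, in electronic energy in the gas phase, raises the barrier, counted from the reactant at its lowest located minimum, by 5.6 kcal/mol. The ends of the step stand at a reaction energy of 17.6 kcal/mol in electronic energy between the separate, relaxed molecules of the two sides at M06-2X/6-31G(d)//B3LYP-D3(BJ)/def2-SVP in the gas phase.

I move on again. The step shows a 25.3 kcal/mol barrier in electronic energy above the reactant at its lowest located minimum at PBE0-D3(BJ)/def2-TZVP//B3LYP-D3(BJ)/def2-SVP in the gas phase. Going from B3LYP-D3(BJ)/def2-SVP to PBE0-D3(BJ)/def2-TZVP//B3LYP-D3(BJ)/def2-SVP, in electronic energy in the gas phase, raises the barrier, counted from the reactant at its lowest located minimum, by 8.7 kcal/mol. Its two ends stand at a reaction energy of 27.9 kcal/mol in electronic energy between the separate, relaxed molecules of the two sides at PBE0-D3(BJ)/def2-TZVP//B3LYP-D3(BJ)/def2-SVP in the gas phase.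

One more remains. I note a 28.0 kcal/mol barrier in electronic energy above the reactant at its lowest located minimum at ωB97M-V/def2-TZVP//B3LYP-D3(BJ)/def2-SVP in the gas phase. For the two ends I have a reaction energy of 23.0 kcal/mol in electronic energy between the separate, relaxed molecules of the two sides at ωB97M-V/def2-TZVP//B3LYP-D3(BJ)/def2-SVP in the gas phase. Going from B3LYP-D3(BJ)/def2-SVP to ωB97M-V/def2-TZVP//B3LYP-D3(BJ)/def2-SVP, in electronic energy in the gas phase, raises the barrier, counted from the reactant at its lowest located minimum, by 11.4 kcal/mol.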